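The frontier orbitals open this step, and they belong to two molecules: partner A is `[CH2:7]=[CH:5][C:9](=[CH2:4])Br`, which bears C4, C5, C7 and C9, and partner B is `CC1(C)CC(C)(C)[C:1]1=[S:2]`, which bears C1 and S2. The frontier levels of the diene component are the HOMO of partner A at -6.8 eV at B3LYP-D3(BJ)/def2-SVP and the LUMO of partner A at -1.3 eV at B3LYP-D3(BJ)/def2-SVP. Across the pair stand the HOMO of partner B at -5.8 eV at B3LYP-D3(BJ)/def2-SVP and the LUMO of partner B at -1.9 eV at B3LYP-D3(BJ)/def2-SVP.

Which pairing of a filled orbital with an empty one lies closer? The gap from the HOMO of partner A to the LUMO of partner B at B3LYP-D3(BJ)/def2-SVP, 4.9 eV, is larger than the gap from the HOMO of partner B to the LUMO of partner A at B3LYP-D3(BJ)/def2-SVP, 4.5 eV.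

What do these two molecules do to each other? The step as drawn is `Br[C:9]([CH:5]=[CH2:7])=[CH2:4].CC1(C)CC(C)(C)[C:1]1=[S:2]>>CC1(C)CC(C)(C)[C:1]12[CH2:7][CH:5]=[C:9](Br)[CH2:4][S:2]2`.

The step drawn here, read from left to right, is a hetero-Diels-Alder reaction of a diene with a thiocarbonyl compound.

Two bonds form, C7-C1 and C4-S2. C7-C5 and C9-C4 drop to single bonds, C5-C9 rises to a double bond, and C1-S2 drops to a single bond. A bromine atom stands on C9. The thiocarbonyl group of partner B sits on a four-membered ring, and both ring neighbours of its carbon carry two methyl groups. The product holds a new six-membered ring that contains the sulfur atom.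

Do the two new bonds grow in unison, or does one of them run ahead? And where on the way to the product does the saddle point lie?

The optimised saddle point has C7-C1 at 2.32 Å and C4-S2 at 2.47 Å at the transition state. The path ends with C7-C1 at 1.53 Å at the product end of the path and C4-S2 at 1.83 Å.

Bond orders are Wiberg bond orders in the IAO basis and charges are IAO charges, at B3LYP-D3(BJ)/def2-SVP. The new bonds carry a C7-C1 bond order of 0.34 at the transition state and a C4-S2 bond order of 0.35. C7-C1 has made 33% of its change in bond order, and C4-S2 has made 35% of its change in bond order. Along the path C4-S2 and C7-C1 change together, and the path has a single stage. The transition state is early.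

Which partner gives electrons on the way to this structure? Partner A has given up 0.09 e of charge at the transition state, and partner B has taken up 0.09 e of charge at the transition state.

What does it cost to bend each partner into its shape at the saddle point? Here the level is ωB97M-V/def2-TZVP//B3LYP-D3(BJ)/def2-SVP in the gas phase, energies are told in electronic energy and a barrier is measured from the separated molecules, save where something else is named. For the two bent molecules, the electronic distortion energy of partner A at B3LYP-D3(BJ)/def2-SVP in the gas phase, 15.3 kcal/mol, and that of partner B, 14.4 kcal/mol, are about the same. Set against this cost is an electronic interaction energy of -16.3 kcal/mol between the two distorted partners at the transition state at B3LYP-D3(BJ)/def2-SVP in the gas phase.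

How high is the climb from the separated molecules? The calculation arrives at a barrier that comes to 19.7 kcal/mol above the separated molecules, in electronic energy at ωB97M-V/def2-TZVP//B3LYP-D3(BJ)/def2-SVP in the gas phase.

And where does the step end? It closes with a -36.3 kcal/mol reaction energy between the separate, relaxed molecules of the two sides, in electronic energy at ωB97M-V/def2-TZVP//B3LYP-D3(BJ)/def2-SVP in the gas phase.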